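Read the labels on this step with me: `CC(=O)[C:7]#[N+:3][N-:5]C.CN(C)[C:9]#[N:8]>>CC(=O)[c:7]1[n:3][n:5](C)[c:9](N(C)C)[n:8]1`. The step drawn here, read from left to right, is a 1,3-dipolar cycloaddition of a nitrile imine to a nitrile.

Which bonds have to be made? C7-N8 forms, and N5-C9 forms. Which have to be broken? Look for an atom that has lost its partner and you find none: no bond is lost outright. What you do find is two triple bonds of the left side standing as double bonds on the right: C7-N3 drops to a double bond, and N8-C9 drops to a double bond.

And what are the molecules? On the left, the nitrile imine has N3 bonded to both C7 and N5, with a positive formal charge on N3 and a negative one on N5. Its partner is a nitrile, with C9 triple-bonded to N8. On the right stands one neutral molecule, a triazole: a five-membered ring of C7, N3, N5, C9 and N8, three nitrogens and two carbons. What sits at the reacting atoms? C7 bears an acetyl group, N5 a methyl group and C9 a dimethylamino group, while N8 carries no substituent.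

All energies are electronic energies in the gas phase; a reaction energy is the difference between the separate, relaxed molecules of the two sides; the geometries come from B3LYP-D3(BJ)/def2-SVP and stay the same at both levels. For this step the calculation gives a reaction energy of -84.3 kcal/mol at M06-2X/def2-TZVP and of -87.9 kcal/mol at ωB97M-V/def2-TZVP, a shift of -3.6 kcal/mol. Over 63 counted steps of this class, shifts run from -3.4 kcal/mol to -1.9 kcal/mol in eight cases of ten, with a median of -2.6 kcal/mol; this step, one of those counted, lies under that span. For a further step in this class, the estimate of the reaction energy at ωB97M-V/def2-TZVP is the value at M06-2X/def2-TZVP less 2.6 kcal/mol, give or take 0.8 kcal/mol, as far as that span reaches from the median; the margin tells how well the one level can stand in for the other in this class, not how accurate either is. Worked on this step, -84.3 kcal/mol less 2.6 kcal/mol makes -86.9 kcal/mol; the value computed at ωB97M-V/def2-TZVP is -87.9 kcal/mol, a gap of 1.0 kcal/mol, outside the margin.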